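The forecaster had the drawn structures, the bonds that change, the level and the medium, and none of the computed values. The reaction is `C[NH:3][C@H:2](N)[CH2:1][CH:4]=O>>N[CH:2]=[CH2:1].C[NH:3][CH:4]=O`. The reactant `C[NH:3][C@H:2](N)[CH2:1][CH:4]=O` carries a methylamino group and an amino group on C2, and a methylene carbon C1 that links C2 to the aldehyde carbon C4. On the product side stand two molecules, `[CH2:1]=[CH:2]N` and `C[NH:3][CH:4]=O`. Between the two drawings N3-C4 forms, C1-C4 breaks and C2-N3 breaks, while C2-C1 rises to a double bond. The four reacting atoms C1, C2, N3 and C4 make up a four-membered ring at the saddle point, and no hydrogen changes its partner.

The forecaster reasoned that a ring of only four atoms, with no hydrogen relay to ease it, should push the barrier up. It reasoned that the amino group on C2 could feed electron density into C2 as C2-N3 lengthens, so that N3 would leave as a nucleophile. The forecaster pictured this nitrogen attacking C4, with the carbonyl oxygen expected to take up the charge that builds. The forecaster argued that this push and pull would polarise the transition state, and it thought that such polarisation should help only in part without a solvent. The forecaster judged that the product pair would offer no great gain in energy, so the transition state was expected to be central. At that geometry C2-N3 should be clearly stretched, and N3-C4 was expected to be appreciably formed.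

The geometry comes before the energies. The calculation gives N3-C4 at 1.59 Å and C1-C4 at 1.66 Å and C2-N3 at 2.12 Å at the transition state. On the words used for the electronic picture, by bond order is meant the Wiberg bond order in the IAO basis, by charge the IAO charge, at B3LYP-D3(BJ)/def2-SVP on the data set's geometries. The calculation finds N3-C4 with a bond order of 0.77 at the transition state and C2-N3 with a bond order of 0.34. On the two breaking bonds, the bond order of C1-C4 at the transition state, 0.76, is larger than that of C2-N3, 0.34. On how far each bond has come: N3-C4 has made 61% of its change in bond order at the transition state, C2-N3 has made 66% of its change in bond order, and C1-C4 has made 24% of its change in bond order. On average the three forming and breaking bonds stand at 50% of their change in bond order. The calculation also gives a synchronicity of 0.73 at the transition state. The charges of the ring atoms come out as -0.38 e on N3 at the transition state, 0.27 e on C4 and 0.12 e on C2.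

For the energies a convention is needed: energies are given in electronic energy at B3LYP-D3/TZVP in the gas phase, unless something else is named, and a barrier is counted from the reactant as the data set optimised it on its own. The energies are the RGD1 data set's own, at B3LYP-D3/TZVP; the set assigned the saddle point to this reaction with a trained classifier and reports no path followed from it at a DFT level; bond orders and charges are ours, at B3LYP-D3(BJ)/def2-SVP on the data set's geometries. The calculation gives a 42.7 kcal/mol barrier in electronic energy at B3LYP-D3/TZVP in the gas phase (above the reactant as the data set optimised it on its own). Between the two sides it gives a reaction energy of -0.9 kcal/mol in electronic energy at B3LYP-D3/TZVP in the gas phase (between the molecules of the two sides, each as the data set optimised it on its own). For the back reaction it gives a 43.7 kcal/mol reverse barrier in electronic energy at B3LYP-D3/TZVP in the gas phase (above the separate products, each as the data set optimised it on its own).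

The verdicts are taken item by item. On the height of the saddle point, the blind forecast of 38.0 kcal/mol for the barrier in electronic energy at B3LYP-D3/TZVP in the gas phase (above the reactant as the data set optimised it on its own) came out 4.7 kcal/mol too low. On the forming bond, the blind forecast of 1.65 Å for N3-C4 at the transition state came out 0.06 Å too long, which counts as a hit. On the bond from C2 to the migrating nitrogen, the forecast of 2.05 Å for C2-N3 came out 0.07 Å too short, which counts as a hit. On the position of the saddle point, the blind forecast that the transition state would be central holds: the transition state is central.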